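`C[Si:6](C)(C)[CH2:5][C:4](Oc1ccccc1)=[O:2]`

Both molecules carry a trimethylsilyl group on the methylene carbon C5, and C5 is joined to the carbonyl carbon C4, which bears the carbonyl oxygen O2. The one difference is the group on C4: a phenoxy group in `C[Si:6](C)(C)[CH2:5][C:4](=[O:2])Oc1ccccc1` and a cyclopropyl group in `C[Si:6](C)(C)[CH2:5][C:4](=[O:2])C1CC1`. The phenoxy group is a benzene ring joined through an oxygen atom; the cyclopropyl group is a three-membered carbon ring joined through one of its carbons. In the step, the silicon atom Si6 moves from carbon to oxygen: Si6-O2 forms, Si6-C5 breaks, C5-C4 rises to a double bond and C4-O2 drops to a single bond. The varied group thus stands directly on C4, an atom whose bonds to C5 and O2 both change. Si6 is attached to the neighbour C5 in the reactant and to the neighbour O2 in the product.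

The forecaster reasoned that the barrier would depend on two things: how readily O2 could donate into silicon, and how well charge building on C5 could spread into the carbonyl. In the cyclopropyl member it expected the ring to donate into the carbonyl through its bent bonds and so make O2 a good partner for silicon. The forecaster thought that the developing ketone enolate character would be well stabilized. In the phenoxy member the added oxygen should give O2 only a weak push, since its donation was thought to be partly drawn off into the phenyl ring. The forecaster expected an ester enolate to accommodate charge on C5 less well. It reasoned that the product of this member would give up ester conjugation and lend the transition state less help. The forecaster concluded that the cyclopropyl member would have the lower barrier, and that the margin would be clear.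

Energies are given in electronic energy at ωB97M-V/def2-TZVP//B3LYP-D3(BJ)/def2-SVP in the gas phase, unless something else is named, and a barrier is counted from the reactant at its lowest located minimum. On the order of the two members, the blind forecast that the cyclopropyl member would have the lower barrier holds: the barrier in electronic energy above the reactant at its lowest located minimum at ωB97M-V/def2-TZVP//B3LYP-D3(BJ)/def2-SVP in the gas phase for the phenoxy member, 36.8 kcal/mol, is higher than that for the cyclopropyl member, 30.6 kcal/mol. The blind forecast of 3.0 kcal/mol for the gap by which the cyclopropyl member would lie below the other, both barriers taken in electronic energy above the reactant at its lowest located minimum at ωB97M-V/def2-TZVP//B3LYP-D3(BJ)/def2-SVP in the gas phase, came out 3.2 kcal/mol too small. Read from the cyclopropyl member to the phenoxy member, the barrier in electronic energy above the reactant at its lowest located minimum at ωB97M-V/def2-TZVP//B3LYP-D3(BJ)/def2-SVP in the gas phase of the phenoxy member lies 6.2 kcal/mol above that of the cyclopropyl member.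

The transition state of each member is the next place to look. The bonds to ask about there are Si6-O2 and Si6-C5, and then the charges on Si6, C5 and O2. Charges are IAO charges and bond orders are Wiberg bond orders in the IAO basis, at B3LYP-D3(BJ)/def2-SVP. Setting the pair side by side, the two members are about the same in the share of its change in bond order that Si6-O2 has made, the share of its change in bond order that Si6-C5 has made, the charge on Si6, the charge on C5 and the charge on O2, all at the transition state. Within the cyclopropyl member, Si6-C5 and Si6-O2 are about equally far along at the transition state of the cyclopropyl member. Along the path, the transition state is central in both members.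

The step ends at `[CH2:5]=[C:4](Oc1ccccc1)[O:2][Si:6](C)(C)C` for the phenoxy member and at `[CH2:5]=[C:4]([O:2][Si:6](C)(C)C)C1CC1` for the cyclopropyl member, with silicon bound to O2 and C5 as the methylene end of the new double bond. For the two ends of the step, the reaction energy in electronic energy between the separate, relaxed molecules of the two sides at ωB97M-V/def2-TZVP//B3LYP-D3(BJ)/def2-SVP in the gas phase for the phenoxy member, 1.9 kcal/mol, is higher than that for the cyclopropyl member, -7.4 kcal/mol. One other pair of barriers closes the comparison: the barrier in electronic energy above the reactant at its lowest located minimum at B3LYP-D3(BJ)/def2-SVP in the gas phase for the phenoxy member, 40.4 kcal/mol, is higher than that for the cyclopropyl member, 34.1 kcal/mol.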